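`Fc1cccc(/[CH:3]=[CH:8]/[CH:10]=[CH:2]\[CH:6]=[CH:7]/[CH:1]=[CH2:4])c1`

A single substituent stands on the open chain: an aryl ring, with fluorine meta to its point of attachment, bonded to C3. C3 is one terminus of eight linked carbons, running C3, C8, C10, C2, C6, C7, C1, C4. The other terminus, C4, is a methylene end, and each of the six inner carbons bears one hydrogen. C3 thus carries the aryl ring and one hydrogen, while C4 carries two hydrogens. The reaction as drawn is `Fc1cccc(/[CH:3]=[CH:8]/[CH:10]=[CH:2]\[CH:6]=[CH:7]/[CH:1]=[CH2:4])c1>>Fc1cccc([C@H:3]2[CH2:4]\[CH:1]=[CH:7]/[CH:6]=[CH:2]\[CH:10]=[CH:8]/2)c1`. The chain holds four double bonds, and the product holds three. One new sigma bond appears: C4-C3 forms and joins the two termini. C8-C3, C2-C10, C7-C6 and C4-C1 each drop to a single bond. C10-C8, C6-C2 and C1-C7 each rise to a double bond. The product contains an eight-membered ring. In that ring C3 bears the aryl group and C4 is a ring methylene.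

As drawn, from left to right, this step is an 8 pi electrocyclic ring closure of an octatetraene. The barrier is counted from the lowest conformer of the tetraene; the reactant end of the computed path is a coiled form of the chain that lies above that conformer, so a height counted from that end is smaller and is not the barrier of the reaction.

Three questions stay open. How high does the saddle point of this closure lie? How does that height depend on the level applied to one set of structures? Where does the step end in energy?

The energies that come use the setting, unless another is named: electronic energy, ωB97M-V/def2-TZVP//B3LYP-D3(BJ)/def2-SVP, the gas phase, with a barrier measured from the reactant at its lowest located minimum. The ring closure faces a barrier of 15.9 kcal/mol at ωB97M-V/def2-TZVP//B3LYP-D3(BJ)/def2-SVP in the gas phase, in electronic energy, above the reactant at its lowest located minimum.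

Now the level of theory. One set of structures, the saddle point and the minima on both sides as optimised at B3LYP-D3(BJ)/def2-SVP, gives a barrier in electronic energy above the reactant at its lowest located minimum in the gas phase of 12.7 kcal/mol at B3LYP-D3(BJ)/def2-SVP, 14.3 kcal/mol at M06-2X/6-311+G(d,p), 15.8 kcal/mol at M06-2X/def2-TZVP, 11.6 kcal/mol at PBE0-D3(BJ)/def2-SVP and 15.9 kcal/mol at ωB97M-V/def2-TZVP. Each of the other levels can be compared with the level at which the geometries were optimised. Taken one at a time, in electronic energy in the gas phase, the change from B3LYP-D3(BJ)/def2-SVP to M06-2X/6-311+G(d,p)//B3LYP-D3(BJ)/def2-SVP raises the barrier, counted from the reactant at its lowest located minimum, by 1.6 kcal/mol. In the next pairing, in electronic energy in the gas phase, the change from B3LYP-D3(BJ)/def2-SVP to M06-2X/def2-TZVP//B3LYP-D3(BJ)/def2-SVP raises the barrier, counted from the reactant at its lowest located minimum, by 3.1 kcal/mol. In the final pairing, in electronic energy in the gas phase, the change from B3LYP-D3(BJ)/def2-SVP to PBE0-D3(BJ)/def2-SVP//B3LYP-D3(BJ)/def2-SVP lowers the barrier, counted from the reactant at its lowest located minimum, by 1.1 kcal/mol.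

The end of the path remains. The step has a reaction energy of -21.2 kcal/mol at ωB97M-V/def2-TZVP//B3LYP-D3(BJ)/def2-SVP in the gas phase, in electronic energy, between the minima at the two ends of the path. The closure has a reaction energy of -14.9 kcal/mol at B3LYP-D3(BJ)/def2-SVP in the gas phase, in electronic energy, between the minima at the two ends of the path.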